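`[H]/N=[C:8](\[C:9](N)=[CH:4]/C)[CH2:7][NH2:5]`

An aminomethyl group and an imine nitrogen sit on C8, an amino group sits on C9, and a methyl group and one hydrogen sit on C4, in the reaction as drawn: `[H]/N=[C:8](\[C:9](N)=[CH:4]/C)[CH2:7][NH2:5]>>[NH:5]=[CH2:7].C[CH2:4][C:9](N)=[C:8]=N`. The steps of one class all share one pattern of changing bonds between the same elements; in this step a carbon-hydrogen bond forms, a carbon-carbon bond breaks, a hydrogen-nitrogen bond breaks, a carbon-carbon single bond becomes a double bond, a carbon-nitrogen single bond becomes a double bond and a carbon-carbon double bond becomes a single bond; the members are steps that start from one molecule, taken from two public data sets and computed anew. Membership goes by the changing bonds and by which of them share an atom, not by what else the molecule bears; the largest member has 10 non-hydrogen atoms.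

What does the reactant look like along its chain? C4 is joined by a double bond to C9, and C9 by a single bond to C8. C8 is joined by a single bond to the methylene carbon C7, and C7 by a single bond to the amine nitrogen N5, which carries H5 and one further hydrogen.

Which bonds change? N5-H5 breaks and C4-H5 forms. C7-C8 breaks, and the chain parts into two molecules. C7-N5 rises to a double bond, C8-C9 rises to a double bond, and C9-C4 drops to a single bond. At the saddle point the reacting atoms H5, N5, C7, C8, C9 and C4 form a ring of six atoms.

What is new on the product side? One molecule is a small imine, in which N5 bears one hydrogen and C7 two. The other is a ketenimine: C8 stands between two double bonds, and C4 now bears two hydrogens and the methyl group.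

In this class one molecule passes through the saddle point; level, geometries and harmonic frequencies: B3LYP-D3(BJ)/def2-SVP, gas phase; both barriers count from the minimum at the reactant end of the path. Zero-point energy is what a molecule's vibrations keep at absolute zero; a barrier takes in its change from starting point to saddle point. This step's barrier: 55.0 kcal/mol in electronic energy, 50.9 kcal/mol with zero-point energy; the correction is -4.1 kcal/mol. 44 steps counted for the class: a median correction of -4.6 kcal/mol, four in five between -5.4 kcal/mol and -3.5 kcal/mol; this step's correction lies inside that range. For a further step of the class: its electronic barrier less 4.6 kcal/mol, margin 1.1 kcal/mol: enough in at least four of five counted steps. 55.0 kcal/mol less 4.6 kcal/mol leaves 50.4 kcal/mol; computed: 50.9 kcal/mol; the gap, 0.5 kcal/mol, lies inside the margin.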